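`COc1cccc(-c2ccc(-[c:7]3[n:8][s:9][c:2](=O)[o:3]3)o2)c1`

The ring in the reactant has five atoms: C7, N8, S9, C2 and O3. C7 carries a furan ring, and that furan carries a methoxyphenyl group. N8 sits between C7 and S9. C2 holds a carbonyl oxygen outside the ring and stands between S9 and O3. The reaction as drawn is `COc1cccc(-c2ccc(-[c:7]3[n:8][s:9][c:2](=O)[o:3]3)o2)c1>>COc1cccc(-c2ccc([C:7]#[N+:8][S-:9])o2)c1.O=[C:2]=[O:3]`. The step drawn here, read from left to right, is a loss of carbon dioxide from a 1,3,4-oxathiazol-2-one to a nitrile sulfide.

Two bonds break as drawn, C7-O3 and S9-C2. C2 and O3 leave with the carbonyl oxygen as carbon dioxide. C7, N8 and S9 stay on the furan, and the drawn product has a triple bond between C7 and N8, a positive formal charge on N8 and a negative one on S9.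

What could one foresee from the structures alone? The forecaster reasoned that the barrier would come from two sigma bonds breaking in a single event. It also expected conjugation from the furan to stabilize the transition state. The forecaster judged S9-C2 the weaker of the two bonds. It reasoned that sulfur should tolerate the negative charge developing on it. O3 should be held by the carbonyl conjugation and by the delocalization of the ring. S9-C2 should lengthen first and C7-O3 should lag. The forecaster argued that the ring would lose its delocalization before the new pi bonds paid back. A late transition state should follow from that with both bonds stretched. The event should run in one stage through a single transition state.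

Now for the path itself, from the reactant end. The level is B3LYP-D3(BJ)/def2-SVP in the gas phase and the energies are given in electronic energy, unless something else is named; a barrier is counted from the minimum at the reactant end of the path. By bond order is meant the Wiberg bond order in the IAO basis. The bonds to watch on the climb are C7-O3 and S9-C2. 4% into the stretch of the path in which the bonds change, the electronic energy at B3LYP-D3(BJ)/def2-SVP in the gas phase stands at 10.0 kcal/mol above the minimum at the reactant end of the path; C7-O3 is 1.48 Å long (bond order 0.93), S9-C2 is 1.86 Å long (0.96).

Where does the transition state lie? The transition state comes at 48% of the stretch of the path in which the bonds change. The blind forecast that the transition state would be late holds: the two breaking bonds have made 61% of their change in bond order at the transition state, on average: by that measure (under 40% early, over 60% late) it is late; where it lies on the way, in per cent of the stretch, is another measure.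

How high is the climb? The calculation gives a 42.6 kcal/mol barrier in electronic energy above the minimum at the reactant end of the path at ωB97M-V/def2-TZVP//B3LYP-D3(BJ)/def2-SVP in the gas phase, and beside it stands a 34.9 kcal/mol barrier in electronic energy above the minimum at the reactant end of the path at B3LYP-D3(BJ)/def2-SVP in the gas phase. The blind forecast of 32.0 kcal/mol for the barrier in electronic energy above the minimum at the reactant end of the path at B3LYP-D3(BJ)/def2-SVP in the gas phase came out 2.9 kcal/mol too low.

Do C7-O3 and S9-C2 change together or one after the other? The blind forecast that S9-C2 would change before C7-O3 along the path does not hold: along the path S9-C2 lags behind C7-O3. C7-O3 is half changed at 32% of the stretch of the path in which the bonds change, and S9-C2 is half changed at 50% of that stretch.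

As for the shape of the path, the blind forecast that the path would run in one stage holds: along the path the bonds change in one stage.

On the other side of the transition state the bonds to read are again C7-O3 and S9-C2. 74% into the stretch of the path in which the bonds change, the electronic energy at B3LYP-D3(BJ)/def2-SVP in the gas phase stands at 28.4 kcal/mol above the minimum at the reactant end of the path; C7-O3 is 2.30 Å long (bond order 0.06), S9-C2 is 2.43 Å long (0.26). At 74% of that stretch the path is not yet at its end: the energy there lies 20.6 kcal/mol above the minimum at the product end of the path. Overall the calculation gives a 7.8 kcal/mol reaction energy in electronic energy between the minima at the two ends of the path at B3LYP-D3(BJ)/def2-SVP in the gas phase. This step's reaction energy is better taken from ωB97M-V/def2-TZVP, which on the same geometries gives +17.8 kcal/mol.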